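Which groups sit on the reacting atoms? The step as drawn is `FC(F)(F)O[C:2](/[CH:1]=[CH:3]/CCC[CH:7]=[CH2:5])=[CH2:9]>>FC(F)(F)O[C:2]1=[CH:1][C@H:3]2CCC[C@@H:7]2[CH2:5][CH2:9]1`. The trifluoromethoxy group stands on C2, which is joined to C1 and double-bonded to the methylene end C9. C1 and C3 each hold one hydrogen and share a double bond. C3 bears a chain of three methylene carbons running to C7, and C7 is double-bonded to the methylene end C5.

As drawn, from left to right, this step is an intramolecular Diels-Alder reaction.

What must change in the bonds? Two bonds form, C3-C7 and C9-C5. C3-C7 closes a five-membered ring through the chain, and C9-C5 closes a six-membered ring. C1-C2 rises to a double bond, while C3-C1, C2-C9 and C7-C5 each drop to a single bond. The transition state in question is trans, with a trans ring fusion.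

What would one expect from these structures alone? The forecaster reasoned that the chain of three carbons was too short for a relaxed approach of the alkene. It expected the oxygen lone pair on C2 to donate into the diene and the trifluoromethyl group to pull electron density away. The forecaster judged that electronic matching with an unactivated terminal alkene would be weak. It thought the barrier should sit above the parent intermolecular case for both reasons. The forecaster reasoned that trading two pi bonds for two new single bonds would be strongly downhill. It expected the trans-fused rings to take some of that energy back.

How high is the climb? Barriers are counted from the reactant at its lowest located minimum; unless something else is named they are given in electronic energy, in the gas phase, at ωB97M-V/def2-TZVP//B3LYP-D3(BJ)/def2-SVP. The calculation arrives at a barrier in electronic energy above the reactant at its lowest located minimum at ωB97M-V/def2-TZVP//B3LYP-D3(BJ)/def2-SVP in the gas phase that comes to 27.8 kcal/mol. Concerning the barrier, the blind forecast of 27.0 kcal/mol for the barrier in electronic energy above the reactant at its lowest located minimum at ωB97M-V/def2-TZVP//B3LYP-D3(BJ)/def2-SVP in the gas phase was 0.8 kcal/mol too low, which counts as a hit.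

Does that height depend on the method? In the calculation, keeping the structures of the saddle point and of the minima on both sides as B3LYP-D3(BJ)/def2-SVP gave them, the barrier in electronic energy above the reactant at its lowest located minimum in the gas phase is 22.2 kcal/mol at B3LYP-D3(BJ)/def2-SVP, 21.4 kcal/mol at B3LYP-D3(BJ)/6-31G(d), 26.5 kcal/mol at M06-2X/6-311+G(d,p), 28.1 kcal/mol at ωB97X-D/6-311+G(d,p) and 27.8 kcal/mol at ωB97M-V/def2-TZVP. Taking the geometry's own level as the reference, going from B3LYP-D3(BJ)/def2-SVP to B3LYP-D3(BJ)/6-31G(d)//B3LYP-D3(BJ)/def2-SVP, in electronic energy in the gas phase, moves the barrier, counted from the reactant at its lowest located minimum, by 0.8 kcal/mol, which counts as about the same. Next, going from B3LYP-D3(BJ)/def2-SVP to M06-2X/6-311+G(d,p)//B3LYP-D3(BJ)/def2-SVP, in electronic energy in the gas phase, raises the barrier, counted from the reactant at its lowest located minimum, by 4.2 kcal/mol. The remaining comparison is this one: going from B3LYP-D3(BJ)/def2-SVP to ωB97X-D/6-311+G(d,p)//B3LYP-D3(BJ)/def2-SVP, in electronic energy in the gas phase, raises the barrier, counted from the reactant at its lowest located minimum, by 5.8 kcal/mol.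

Where does the step lead?

The step shows a -36.1 kcal/mol reaction energy in electronic energy between the minima at the two ends of the path at B3LYP-D3(BJ)/def2-SVP in the gas phase. The calculation yields a -39.7 kcal/mol reaction energy in electronic energy between the minima at the two ends of the path at ωB97M-V/def2-TZVP//B3LYP-D3(BJ)/def2-SVP in the gas phase. The step carries a -36.6 kcal/mol reaction energy in electronic energy between the separate, relaxed molecules of the two sides at ωB97M-V/def2-TZVP//B3LYP-D3(BJ)/def2-SVP in the gas phase. As for the energy of the whole step, the blind forecast of -38.0 kcal/mol for the reaction energy in electronic energy between the separate, relaxed molecules of the two sides at ωB97M-V/def2-TZVP//B3LYP-D3(BJ)/def2-SVP in the gas phase was 1.4 kcal/mol too low, which counts as a hit.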